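The structures of `Fc1ccc([C:5]#[N+:2][CH2-:9])cc1.C/[CH:6]=[CH:1]\OC(F)(F)F>>C[C@H:6]1[C:5](c2ccc(F)cc2)=[N:2][CH2:9][C@H:1]1OC(F)(F)F` place a different group at each reacting atom. C5 carries a phenyl ring with a fluorine substituent and is joined to N2, which bears the formal positive charge; C9, beyond N2, is a methylene end with the formal negative charge. On the alkene, C6 carries a methyl group, and C1 carries a trifluoromethoxy group through its oxygen. Two bonds form, C5-C6 and C9-C1, so the aryl-bearing carbon meets the methyl-bearing carbon, and the methylene end meets the oxygen-bearing carbon. C6-C1 drops to a single bond, and C5-N2 drops from a triple to a double bond. The product as drawn contains a five-membered ring holding one nitrogen.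

The step drawn here, read from left to right, is a 1,3-dipolar cycloaddition of a nitrile ylide to an alkene.

The saddle point of this step and the minima on both sides were optimised at B3LYP-D3(BJ)/def2-SVP, and every other level discussed below is a single point on those geometries. Two questions are open. How high is the barrier at each of these levels, and what reaction energy does each assign? How far does each single-point barrier stand from the barrier at the level of the geometries?

The level is B3LYP-D3(BJ)/def2-SVP in the gas phase, the energies are given in electronic energy and a barrier is counted from the separated molecules, unless something else is named. The calculation puts the step at a 5.0 kcal/mol barrier above the separated molecules, in electronic energy at B3LYP-D3(BJ)/def2-SVP in the gas phase. For the overall change, it arrives at a reaction energy that comes to -71.3 kcal/mol between the separate, relaxed molecules of the two sides, in electronic energy at B3LYP-D3(BJ)/def2-SVP in the gas phase.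

The single points come in turn, beginning with the two levels that share the basis set of the geometries and ending with the level that has a different one. Every figure belongs to this one saddle point and the minima on its two sides.

The first single point assigns the step a 4.4 kcal/mol barrier above the separated molecules, in electronic energy at PBE0-D3(BJ)/def2-SVP//B3LYP-D3(BJ)/def2-SVP in the gas phase. Beside this barrier stands a reaction energy that comes to -80.8 kcal/mol between the separate, relaxed molecules of the two sides, in electronic energy at PBE0-D3(BJ)/def2-SVP//B3LYP-D3(BJ)/def2-SVP in the gas phase. Set against B3LYP-D3(BJ)/def2-SVP, PBE0-D3(BJ)/def2-SVP//B3LYP-D3(BJ)/def2-SVP moves the barrier, counted from the separated molecules, by 0.6 kcal/mol: the two values count as about the same; both barriers are in electronic energy in the gas phase.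

The second single point brings a 7.3 kcal/mol barrier above the separated molecules, in electronic energy at ωB97X-D/def2-SVP//B3LYP-D3(BJ)/def2-SVP in the gas phase. Its companion for the overall change is a reaction energy that comes to -80.6 kcal/mol between the separate, relaxed molecules of the two sides, in electronic energy at ωB97X-D/def2-SVP//B3LYP-D3(BJ)/def2-SVP in the gas phase. Set against B3LYP-D3(BJ)/def2-SVP, ωB97X-D/def2-SVP//B3LYP-D3(BJ)/def2-SVP raises the barrier, counted from the separated molecules, by 2.3 kcal/mol; both barriers are in electronic energy in the gas phase.

The third single point yields an 8.7 kcal/mol barrier above the separated molecules, in electronic energy at M06-2X/def2-TZVP//B3LYP-D3(BJ)/def2-SVP in the gas phase. For the overall change, the calculation has a reaction energy that comes to -73.5 kcal/mol between the separate, relaxed molecules of the two sides, in electronic energy at M06-2X/def2-TZVP//B3LYP-D3(BJ)/def2-SVP in the gas phase. Set against B3LYP-D3(BJ)/def2-SVP, M06-2X/def2-TZVP//B3LYP-D3(BJ)/def2-SVP raises the barrier, counted from the separated molecules, by 3.7 kcal/mol; both barriers are in electronic energy in the gas phase.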